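Which bonds have to be made and broken in `c1ccc([C:6]#[N+:5][CH2-:8])cc1.C[N:9]=[CH2:1]>>C[N:9]1[CH2:8][N:5]=[C:6](c2ccccc2)[CH2:1]1`, with C6 and C8 in the one molecule and C1 and N9 in the other? As drawn, from left to right, this step is a 1,3-dipolar cycloaddition of a nitrile ylide to an imine. What is the ylide? It is `[CH2-:8][N+:5]#[C:6]c1ccccc1`: C6 carries a phenyl ring and is triply bonded to N5, which bears a positive charge, and N5 is joined to C8, a methylene end that bears a negative charge. And the imine? It is `[CH2:1]=[N:9]C`, in which N9 carries a methyl group and is double-bonded to C1, a methylene end. On the other side stands `C[N:9]1[CH2:8][N:5]=[C:6](c2ccccc2)[CH2:1]1`, a neutral molecule with a five-membered ring of three carbons and two nitrogens. Which bonds are new, then? C6-C1 forms, and C8-N9 forms. Which are gone? None outright, but C1-N9 drops to a single bond. What do you find at the reacting atoms in the ring? N9 is bonded to three carbons: C1, C8 and its methyl carbon. C6 holds the phenyl ring and C1, and a double bond joins it to N5. C1 and C8 each bear two hydrogens.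

Electronic energies in the gas phase are used throughout; the geometries come from B3LYP-D3(BJ)/def2-SVP and stay the same at both levels; reaction energies are differences between the separate, relaxed molecules of the two sides. At B3LYP/def2-SVP this step's reaction energy is -58.6 kcal/mol; at B3LYP-D3(BJ)/def2-SVP it is -64.8 kcal/mol: a shift of -6.2 kcal/mol. Over 45 counted steps of this class, the median shift is -6.8 kcal/mol, with eight of ten between -8.8 kcal/mol and -5.6 kcal/mol; this step is among those counted and lies inside that span. As to a further step of the class, the class's rule gives its reaction energy at B3LYP-D3(BJ)/def2-SVP as the one at B3LYP/def2-SVP less 6.8 kcal/mol, allowing 2.0 kcal/mol (how far the span above reaches from its median); the margin tells how well the one level can stand in for the other in this class, not how accurate either is. On this step: -58.6 kcal/mol less 6.8 kcal/mol gives -65.4 kcal/mol, against -64.8 kcal/mol at B3LYP-D3(BJ)/def2-SVP, 0.6 kcal/mol away, inside the margin.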